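Notes to self on the ethyl shift in `C[CH2:5][N:9](O)[C:2](N)=[O:3]`. What sits where in the drawn reactant: N9 carries three things, the ethyl group through its methylene carbon C5, a hydroxyl group, and the carbonyl carbon C2. C2 in turn holds an amino group and the doubly bonded oxygen O3. C5 hangs on the nitrogen side of the chain of N9, C2 and O3.

Both channels do the same thing to the skeleton. C5-N9 breaks and C5-O3 forms, so the ethyl group sits on oxygen in the product. As drawn, C2-O3 drops to a single bond, and the bond between C2 and N9 rises to a double bond. The four reacting atoms C5, N9, C2 and O3 make a ring of four at the saddle point. The fork lies only in the geometry about the new double bond. Channel 2 gives `CCO/C(N)=N\O`. Channel 1 gives `CCO/C(N)=N/O`. Same atoms, same bonds, the hydroxyl group on one side of the double bond or the other.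

What would one guess from the structures alone? The forecaster reasoned that the orientation of the hydroxyl group on the nitrogen would be felt at the saddle point. In channel 2, the forecaster thought that the hydroxyl group would be turned toward the bridging ethyl group and would bring its oxygen lone pairs close to those of the carbonyl oxygen. In channel 1, it reasoned that the hydroxyl group would point toward the small amino group. The forecaster also judged that the product of channel 1 would be the more comfortable arrangement and that its saddle point would inherit part of that. The forecaster expected that channel 1 would have the lower barrier.

Conventions, noted once: the level is B3LYP-D3/TZVP in the gas phase and the energies are given in electronic energy, unless something else is named; a barrier is counted from the reactant as the data set optimised it on its own. The energies are the RGD1 data set's own, at B3LYP-D3/TZVP; the set assigned each saddle point to its reaction with a trained classifier and reports no path followed from any of them at a DFT level; bond orders and charges are ours, at B3LYP-D3(BJ)/def2-SVP on the data set's geometries. For anything about how far a bond has changed, bond orders are Wiberg bond orders in the IAO basis, at B3LYP-D3(BJ)/def2-SVP on the data set's geometries.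

Now the saddle points side by side. For channel 2, at the transition state of channel 2, C5-O3 is less advanced than C5-N9. For channel 1, at the transition state of channel 1, C5-O3 is less advanced than C5-N9. On position, the transition state is central in both channels. On geometry and bond orders in the four-membered ring, the two channels are about the same in the C5-O3 distance, the C5-N9 distance, the mean share of their change in bond order that the two forming and breaking bonds have made and the synchronicity, all at the transition state.

Next the product sides, one channel per line. The calculation gives a reaction energy of 18.2 kcal/mol in electronic energy at B3LYP-D3/TZVP in the gas phase (between the molecules of the two sides, each as the data set optimised it on its own) on channel 2. It gives a reaction energy of 18.2 kcal/mol in electronic energy at B3LYP-D3/TZVP in the gas phase (between the molecules of the two sides, each as the data set optimised it on its own) on channel 1. Set side by side, the reaction energy in electronic energy at B3LYP-D3/TZVP in the gas phase (between the molecules of the two sides, each as the data set optimised it on its own) on channel 1, 18.2 kcal/mol, and that on channel 2, 18.2 kcal/mol, are about the same.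

On the barriers: the blind forecast that channel 1 would have the lower barrier does not hold: the barrier in electronic energy at B3LYP-D3/TZVP in the gas phase (above the reactant as the data set optimised it on its own) on channel 1, 67.8 kcal/mol, and that on channel 2, 67.5 kcal/mol, are about the same. As a difference, the barrier in electronic energy at B3LYP-D3/TZVP in the gas phase (above the reactant as the data set optimised it on its own) of channel 2 and that of channel 1 lie 0.3 kcal/mol apart, which counts as about the same. No winner is named among these channels: the data set holds further channels from this reactant that are not told here.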